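What happens to the silyl group on this ring, and how high is the barrier for it?

Let us begin with the groups on the atoms that matter, reading them off `C[SiH:7](C)[C@@H:3]1[CH:5]=[CH:1][CH:4]=[C:8]1c1cc(F)cc(F)c1>>C[SiH:7](C)[C@:8]1(c2cc(F)cc(F)c2)[CH:3]=[CH:5][CH:1]=[CH:4]1`. On the left, C3 is a ring carbon with four single bonds: it carries one hydrogen, the dimethylsilyl group through Si7, and its ring neighbours C5 and C8. Right next to it stands C8, which carries the difluorophenyl group and no hydrogen. Si7 itself holds two methyl groups and one hydrogen. The ring as drawn has five carbons and two double bonds. On the left those double bonds are C1-C5 and C4-C8, and a single bond joins C1 to C4.

Now look at the right side. Si7 stands on C8, and C8 has four single bonds: to Si7, to the difluorophenyl group, to C3 and to C4. C3 keeps its hydrogen and has given up the silicon. The double bonds on this side are C3-C5 and C4-C1, and a single bond joins C1 to C5.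

So the silyl group has passed from one ring carbon to its neighbour, and the drawing tells us what must change. Si7-C3 breaks and Si7-C8 forms. C3-C5 rises to a double bond, and so does C4-C1. C8-C4 drops to a single bond, and so does C1-C5. Both sides of the arrow show two double bonds with one single bond between them. How high is the pass between these two structures?

Energies are electronic, at B3LYP-D3(BJ)/def2-SVP; the barrier is counted from the minimum at the reactant end of the path; each number in a solvent rests on single points at the gas-phase geometries and is set against the gas phase; 0.5 kcal/mol or less counts as about the same. The path runs from the structure with Si7 on C3 to the structure with Si7 on C8. The calculation finds a barrier of 17.1 kcal/mol in the gas phase for this shift. C3 and C8 are ring neighbours on both sides of the arrow. In acetonitrile the conductor-like model lowers the barrier by 0.6 kcal/mol and SMD lowers it by 0.6 kcal/mol. Si7 carries its two methyl groups and its hydrogen on both sides of the arrow. In toluene the conductor-like model lowers the barrier by 0.3 kcal/mol and SMD lowers it by 0.1 kcal/mol: both count as about the same as in the gas phase. The difluorophenyl group stays on C8 throughout the step. Acetonitrile and toluene leave the barrier about where the other does, 0.3 kcal/mol apart, both in the conductor-like model. Charges are IAO charges. The labelled atoms as drawn are Si7 and the ring carbons C1, C3, C4, C5 and C8: at them Si7-C3 breaks, Si7-C8 forms, C3-C5 and C4-C1 rise to double bonds, and C8-C4 and C1-C5 drop to single bonds. The labelled atoms bear about as much charge, whatever its sign, at the transition state as at the reactant end of the path. Take 100 steps computed alike whose labelled atoms bear about as much charge, signs aside, at the transition state: acetonitrile in the conductor-like model lowers the barrier in 46 of them, leaves it about the same in 36 and raises it in 18; this step is among the 46 with the lower barrier; in SMD acetonitrile lowers this step's barrier.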